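Which bonds have to be made and broken in `[CH:2]#[N+:7][S-:5].C[C:8](C)=[N:1]C(F)(F)F>>C[C:8]1(C)[CH:2]=[N:7][S:5][N:1]1C(F)(F)F`?

As drawn, from left to right, this step is a 1,3-dipolar cycloaddition of a nitrile sulfide to an imine. This way round is one of two ways in which these two partners could add; calculation alone does not settle which way such partners take in an experiment.

Two bonds form, C2-C8 and S5-N1, and each of them joins one molecule to the other. Nothing comes away from either molecule: every atom of the left side is still present on the right, and no bond between two atoms is drawn as gone altogether.

What are the two molecules on the left? The nitrile sulfide `[CH:2]#[N+:7][S-:5]` is a chain of three heavy atoms, with a triple bond C2-N7, a positive formal charge on N7 and a negative formal charge on S5. The imine `C[C:8](C)=[N:1]C(F)(F)F` has a double bond C8-N1.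

What becomes of these multiple bonds? C8-N1 drops to a single bond. C2-N7 stands as a double bond on the right, in place of the triple bond. The formal charges on N7 and S5 are absent there.

What stands on the right? The product `CC1(C)C=NSN1C(F)(F)F` is a single neutral molecule, a five-membered ring of two carbons, two nitrogens and one sulfur.

Which atoms does each new bond link? C2-C8 links the carbon bearing the hydrogen to the carbon bearing the two methyl groups. S5-N1 links the sulfur to the nitrogen bearing the trifluoromethyl group.

In this class two molecules become one; both reaction energies are taken between the separate, relaxed molecules of the two sides, the reactant side's energy being taken off the product side's; energies, geometries and harmonic frequencies alike come from B3LYP-D3(BJ)/def2-SVP, gas phase; 298.15 K, every species an ideal gas at 1 atm. This step has an electronic reaction energy of -26.5 kcal/mol; in free energy it stands at -8.9 kcal/mol: a correction of +17.6 kcal/mol. +14.8 kcal/mol is the entropy term by itself: two freely moving molecules have become one, which trades translation and rotation for vibration; zero-point energy and thermal enthalpy make up the other +2.8 kcal/mol of the correction. Over all 22,021 computed steps in which two molecules become one, whatever their class, none larger than 28 non-hydrogen atoms, the middle one of the corrections is +18.1 kcal/mol; four in five stay between +16.1 kcal/mol and +19.7 kcal/mol; without a class to go by, the estimate is the electronic reaction energy plus 18.1 kcal/mol, give or take 2.0 kcal/mol. The margin is too narrow for some kinds of joining, though, whose correction is only about 15 kcal/mol. The 69 steps counted for this class have their median correction at +17.5 kcal/mol, and four in five of the corrections lie between +15.9 kcal/mol and +18.8 kcal/mol; the step told here stands inside that range. With the class known, add 17.5 kcal/mol to a further step's electronic reaction energy to get the one in free energy, with a margin of 1.6 kcal/mol (how far that range reaches from its median); such a margin covers the correction alone and says nothing of how accurate either reaction energy is. For this step the count of molecules alone leads to -8.4 kcal/mol, the calculation to -8.9 kcal/mol: a gap of 0.5 kcal/mol, inside the count's margin of 2.0 kcal/mol. The class's rule on this step: -26.5 kcal/mol plus 17.5 kcal/mol gives -9.0 kcal/mol, 0.1 kcal/mol from the computed -8.9 kcal/mol, inside the class's margin of 1.6 kcal/mol; the nearer estimate is the class's.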